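Notes to self, starting from the reactant side as drawn. `C[c:9]1o[c:3](=O)[nH:7][c:2]1N>>[H]/[N:7]=[C:2](\N)[C:9]1(C)O[C:3]1=O` The reactant is a five-membered ring holding one oxygen and one nitrogen, with a carbonyl group on the ring carbon between those two heteroatoms. The other two ring carbons carry a methyl group and an amino group. In the product that ring is gone, and a three-membered lactone ring bears the methyl group and an amidine group. One bond forms, C3-C9. One bond breaks, N7-C3. The carbonyl carbon thus leaves the ring nitrogen and lands on the methyl-bearing carbon. The four reacting atoms N7, C2, C9 and C3 make a ring of four atoms at the transition state.

The Wiberg bond orders (IAO basis, at B3LYP-D3(BJ)/def2-SVP) of the bonds that change, each at the reactant end of the path, at the transition state and at the product end: C3-C9 0.02, 0.53, 0.90; N7-C3 1.13, 0.53, 0.02; N7-C2 1.07, 1.42, 1.79; C2-C9 1.63, 1.13, 0.96.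

C3-C9 joins the carbonyl carbon to the carbon that holds the methyl group and the ring oxygen. N7-C3 is the link of the ring nitrogen, with its hydrogen, to that same carbonyl carbon. For this pair the calculation finds that the bonds that form or break have come about equally far at the transition state: between 54% and 58% of their change in bond order.

Reactant end of the path, transition state, product end: in that order, the labelled atoms' IAO charges, at B3LYP-D3(BJ)/def2-SVP, in e: C3 0.56, 0.57, 0.55; N7 -0.33, -0.43, -0.49; C2 0.14, 0.28, 0.25; C9 0.09, 0.02, 0.12.

N7 is the ring nitrogen that carries a hydrogen; in the product it is the imine nitrogen of the amidine group, still with that hydrogen. Its neighbours in the reactant are C3 and C2. By the computed charges, among the labelled atoms N7 has become more negative by 0.10 e on the way to the transition state, more than any other.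

C2 is the ring carbon with the amino group on it, placed between N7 and C9. In the product it is the central carbon of the amidine group, bonded to both nitrogens and to the lactone ring carbon. On the other side of the ledger, among the labelled atoms C2 has become more positive by 0.14 e on the way to the transition state, more than any other.

For the passage of the carbonyl carbon C3 from nitrogen to carbon, the computed path has a barrier in electronic energy above the minimum at the reactant end of the path at ωB97M-V/def2-TZVP//B3LYP-D3(BJ)/def2-SVP in the gas phase that comes to 68.7 kcal/mol.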